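`C[N:2]=[N+:8]=[N-:6].CC(=O)OC[C:3]1=[CH:9]CCC1`

Question: what does "the barrier" of this step mean, and how high is it?

The ring in which the bonds change has five atoms, N2, N8, N6, C9 and C3, and they come from the two reactants of `C[N:2]=[N+:8]=[N-:6].CC(=O)OC[C:3]1=[CH:9]CCC1>>CC(=O)OC[C@@:3]12CCC[C@@H:9]1[N:6]=[N:8][N:2]2C`. As drawn, from left to right, this step is a 1,3-dipolar cycloaddition of an azide to an alkene. Read from the drawing, N2 carries the methyl group, C3 carries the side chain with the ester group, and C9 carries a hydrogen. C3 and C9 share the double bond of a carbocycle of five atoms. Two bonds form, N2-C3 and N6-C9. C3-C9 drops to a single bond, and N2-N8 drops to a single bond too.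

How high does the saddle point stand above the separated molecules? How far does that one number move when the kind of energy changes, when the level changes, and when the medium changes?

A barrier needs a convention: unless something else is named, barriers are counted from the separated molecules and given in electronic energy, in the gas phase, at ωB97M-V/def2-TZVP//B3LYP-D3(BJ)/def2-SVP. On this convention the calculation gives a barrier of 17.1 kcal/mol at ωB97M-V/def2-TZVP//B3LYP-D3(BJ)/def2-SVP in the gas phase, in electronic energy, above the separated molecules.

Now the kind of energy. Zero-point energy is the vibrational energy that a molecule keeps even in its lowest vibrational state. Counting it, the step stands at a barrier of 18.2 kcal/mol at ωB97M-V/def2-TZVP//B3LYP-D3(BJ)/def2-SVP in the gas phase, in electronic energy with zero-point energy, above the separated molecules. With enthalpy, the calculation has a barrier of 17.5 kcal/mol at ωB97M-V/def2-TZVP//B3LYP-D3(BJ)/def2-SVP in the gas phase, in enthalpy, above the separated molecules. Free energy places the same saddle point at a barrier of 31.4 kcal/mol at ωB97M-V/def2-TZVP//B3LYP-D3(BJ)/def2-SVP in the gas phase, in free energy (harmonic, 1 atm), above the separated molecules. The treatment of the low modes is the next choice, and it brings a barrier of 31.7 kcal/mol at ωB97M-V/def2-TZVP//B3LYP-D3(BJ)/def2-SVP in the gas phase, in free energy (low modes after Grimme, 1 atm), above the separated molecules. The standard state is the last choice of this kind, and the harmonic treatment there has a barrier of 29.5 kcal/mol at ωB97M-V/def2-TZVP//B3LYP-D3(BJ)/def2-SVP in the gas phase, in free energy (harmonic, 1 M), above the separated molecules. Beside it stands a barrier of 29.8 kcal/mol at ωB97M-V/def2-TZVP//B3LYP-D3(BJ)/def2-SVP in the gas phase, in free energy (low modes after Grimme, 1 M), above the separated molecules.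

Next the structures stay as they are and the level changes. Keeping the structures of the saddle point and of the minima on both sides as B3LYP-D3(BJ)/def2-SVP gave them, the barrier in electronic energy above the separated molecules in the gas phase is 10.9 kcal/mol at B3LYP-D3(BJ)/def2-SVP, 15.7 kcal/mol at M06-2X/6-311+G(d,p), 16.1 kcal/mol at ωB97X-D/6-311+G(d,p), 14.9 kcal/mol at ωB97X-D/def2-SVP and 17.1 kcal/mol at ωB97M-V/def2-TZVP. Each of the other levels can then be read against the level of the geometry. First, with B3LYP-D3(BJ)/def2-SVP as the reference, M06-2X/6-311+G(d,p)//B3LYP-D3(BJ)/def2-SVP gives a barrier, counted from the separated molecules, that is 4.8 kcal/mol higher, in electronic energy in the gas phase. Second, with B3LYP-D3(BJ)/def2-SVP as the reference, ωB97X-D/6-311+G(d,p)//B3LYP-D3(BJ)/def2-SVP gives a barrier, counted from the separated molecules, that is 5.2 kcal/mol higher, in electronic energy in the gas phase. Third, with B3LYP-D3(BJ)/def2-SVP as the reference, ωB97X-D/def2-SVP//B3LYP-D3(BJ)/def2-SVP gives a barrier, counted from the separated molecules, that is 4.0 kcal/mol higher, in electronic energy in the gas phase.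

Last comes the medium, with four continuum settings to go through. To begin, going from the gas phase to a conductor-like polarizable continuum model of acetonitrile at B3LYP-D3(BJ)/def2-SVP, in electronic energy, raises the barrier, counted from the separated molecules, by 1.4 kcal/mol. Next, going from the gas phase to the SMD (solvation model based on density) continuum model of acetonitrile at B3LYP-D3(BJ)/def2-SVP, in electronic energy, moves the barrier, counted from the separated molecules, by 0.5 kcal/mol: the two values count as about the same. Then, going from the gas phase to a conductor-like polarizable continuum model of toluene at B3LYP-D3(BJ)/def2-SVP, in electronic energy, moves the barrier, counted from the separated molecules, by 0.8 kcal/mol: the two values count as about the same. Finally, going from the gas phase to the SMD (solvation model based on density) continuum model of toluene at B3LYP-D3(BJ)/def2-SVP, in electronic energy, moves the barrier, counted from the separated molecules, by 0.1 kcal/mol: the two values count as about the same.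

Where does the step lead? The step ends with a -23.5 kcal/mol reaction energy at B3LYP-D3(BJ)/def2-SVP in the gas phase, in electronic energy, between the minima at the two ends of the path. The calculation also has a -29.0 kcal/mol reaction energy at ωB97M-V/def2-TZVP//B3LYP-D3(BJ)/def2-SVP in the gas phase, in electronic energy, between the minima at the two ends of the path.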